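In `CCC[N-:3]/[N+:1](C)=[N:6]/C.C[CH:8]=[CH2:4]>>CCC[N:3]1[N:1](C)[N:6](C)[C@H:8](C)[CH2:4]1`, the terminal nitrogen N3 carries a propyl group and the formal negative charge. The central nitrogen N1 carries a methyl group and the formal positive charge, and the other terminal nitrogen N6, joined to N1 by a double bond, carries a methyl group as well. On the alkene, C8 bears a methyl group and C4 is the methylene end. As drawn, from left to right, this step is a 1,3-dipolar cycloaddition of an azimine to an alkene.

The two new bonds are N6-C8 and N3-C4. N6-N1 drops to a single bond, and C8-C4 drops to a single bond. The product is a saturated five-membered ring of N3, N1, N6, C8 and C4, in which each nitrogen keeps its own group and the formal charges are gone. At the saddle point the reacting atoms form a ring of five atoms, in the exo arrangement. This saddle point and the minima on both sides were optimised at B3LYP-D3(BJ)/def2-SVP, and every other level is a single point on those geometries.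

How high is the barrier to this ring formation? How far does that number differ from level to level, with the structures left untouched? What energy separates the two sides of the reaction? Unless something else is named, an energy here is an electronic energy at B3LYP-D3(BJ)/def2-SVP in the gas phase and a barrier is counted from the separated molecules.

Of the other levels, one comes from the same functional family as the geometry's own, with another basis set. With B3LYP-D3(BJ)/def2-SVP as the reference, B3LYP/6-31G(d)//B3LYP-D3(BJ)/def2-SVP gives a barrier, counted from the separated molecules, that is 8.8 kcal/mol higher, in electronic energy in the gas phase (this shift includes the effect of dropping the dispersion correction). Two further levels share one functional and differ in basis set. For the first of this pair, with B3LYP-D3(BJ)/def2-SVP as the reference, M06-2X/6-31G(d)//B3LYP-D3(BJ)/def2-SVP moves the barrier, counted from the separated molecules, by no more than 0.2 kcal/mol, in electronic energy in the gas phase: the two values count as about the same. For the second, with B3LYP-D3(BJ)/def2-SVP as the reference, M06-2X/6-311+G(d,p)//B3LYP-D3(BJ)/def2-SVP gives a barrier, counted from the separated molecules, that is 2.0 kcal/mol higher, in electronic energy in the gas phase. The remaining level brings another functional and another basis set. Here, with B3LYP-D3(BJ)/def2-SVP as the reference, PBE0-D3(BJ)/def2-TZVP//B3LYP-D3(BJ)/def2-SVP gives a barrier, counted from the separated molecules, that is 2.4 kcal/mol higher, in electronic energy in the gas phase.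

The barriers themselves now stand in the same order of levels, beginning with the reference. The saddle point lies at a 14.4 kcal/mol barrier above the separated molecules, in electronic energy at B3LYP-D3(BJ)/def2-SVP in the gas phase. Next comes a 23.2 kcal/mol barrier above the separated molecules, in electronic energy at B3LYP/6-31G(d)//B3LYP-D3(BJ)/def2-SVP in the gas phase. The pair of levels sharing one functional has a 14.2 kcal/mol barrier above the separated molecules, in electronic energy at M06-2X/6-31G(d)//B3LYP-D3(BJ)/def2-SVP in the gas phase. Its second member has a 16.4 kcal/mol barrier above the separated molecules, in electronic energy at M06-2X/6-311+G(d,p)//B3LYP-D3(BJ)/def2-SVP in the gas phase. The remaining level has a 16.8 kcal/mol barrier above the separated molecules, in electronic energy at PBE0-D3(BJ)/def2-TZVP//B3LYP-D3(BJ)/def2-SVP in the gas phase.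

The two ends of the path remain, in the same sequence. The reference level has a -32.3 kcal/mol reaction energy between the separate, relaxed molecules of the two sides, in electronic energy at B3LYP-D3(BJ)/def2-SVP in the gas phase. Next stands a -24.3 kcal/mol reaction energy between the separate, relaxed molecules of the two sides, in electronic energy at B3LYP/6-31G(d)//B3LYP-D3(BJ)/def2-SVP in the gas phase. The pair then has a -41.0 kcal/mol reaction energy between the separate, relaxed molecules of the two sides, in electronic energy at M06-2X/6-31G(d)//B3LYP-D3(BJ)/def2-SVP in the gas phase. Its second member has a -37.0 kcal/mol reaction energy between the separate, relaxed molecules of the two sides, in electronic energy at M06-2X/6-311+G(d,p)//B3LYP-D3(BJ)/def2-SVP in the gas phase. The sequence closes with a -33.6 kcal/mol reaction energy between the separate, relaxed molecules of the two sides, in electronic energy at PBE0-D3(BJ)/def2-TZVP//B3LYP-D3(BJ)/def2-SVP in the gas phase.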